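The reactant `[H]/[N:6]=[CH:8]\[CH2:1][CH2:7][OH:2]` is a chain of five heavy atoms. At one end stands a hydroxyl group, O2 bearing H2, on the methylene carbon C7. C7 is joined to a second methylene carbon, C1, and C1 is joined to C8, the carbon of an imine whose nitrogen is N6. The products are `[CH2:7]=[O:2]`, made of C7 and O2, and `[CH2:1]=[CH:8][NH2:6]`, made of C1, C8 and N6 with the former H2 now on the nitrogen. Reading one side against the other gives the changes. N6-H2 forms. O2-H2 breaks. C7-C1 breaks. C7-O2 rises to a double bond, C1-C8 rises to a double bond, and C8-N6 drops to a single bond. The six reacting atoms, counted round from H2 through O2, C7, C1, C8 and N6, form a ring of six atoms at the transition state.

From the structures alone, the forecaster reasoned that the nitrogen lone pair could take up the hydroxyl hydrogen easily. It reasoned that the chain between O2 and N6 would close such a ring comfortably, which should keep the barrier below that of a less comfortable arrangement. The forecaster argued that a carbon-carbon single bond would nevertheless have to be given up and that the carbonyl product would be poorly stabilised, so the barrier was expected to remain high. On timing, the forecaster thought that moving a hydrogen between two electronegative atoms would be cheap. It reasoned that the transfer would polarise the carbon-carbon bond, which would then stretch in response, so N6-H2 was expected to change before C7-C1. The forecaster judged that the position of the saddle point along the path would be central. A single saddle with no intermediate was expected.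

Two conventions come before the numbers: energies are given in electronic energy at B3LYP-D3(BJ)/def2-SVP in the gas phase, unless something else is named, and a barrier is counted from the minimum at the reactant end of the path, and charges are IAO charges and bond orders are Wiberg bond orders in the IAO basis.

The path is now followed from the reactant end, with attention to H2 between its two partners and to the link between the two methylene carbons. 25% into the stretch of the path in which the bonds change, the electronic energy at B3LYP-D3(BJ)/def2-SVP in the gas phase stands at 19.9 kcal/mol above the minimum at the reactant end of the path; N6-H2 is 1.69 Å long (bond order 0.11), O2-H2 is 0.98 Å long (0.75), C7-C1 is 1.84 Å long (0.81).

Where does the top of the profile stand? In the calculation, the transition state lies at 52% of the stretch of the path in which the bonds change. Regarding its position, the blind forecast that the transition state would be central holds: judged by how far the bond changes have come, the transition state is central. The climb to this point comes out as a barrier of 36.4 kcal/mol in electronic energy above the minimum at the reactant end of the path at B3LYP-D3(BJ)/def2-SVP in the gas phase; a single-point energy on the same geometry yields a barrier of 42.8 kcal/mol in electronic energy above the minimum at the reactant end of the path at ωB97M-V/def2-TZVP//B3LYP-D3(BJ)/def2-SVP in the gas phase. As for the height, the blind forecast of 40.0 kcal/mol for the barrier in electronic energy above the minimum at the reactant end of the path at B3LYP-D3(BJ)/def2-SVP in the gas phase lies 3.6 kcal/mol over the calculated value.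

Beyond the saddle point the thing to look at is where H2 now sits and what remains between C7 and C1. 76% into the stretch of the path in which the bonds change, the electronic energy at B3LYP-D3(BJ)/def2-SVP in the gas phase stands at 27.6 kcal/mol above the minimum at the reactant end of the path; N6-H2 is 1.05 Å long (bond order 0.81), O2-H2 is 1.78 Å long (0.08), C7-C1 is 2.22 Å long (0.22).

Do the bonds change one after the other? The blind forecast that N6-H2 would change before C7-C1 along the path gets no firm call: the printed numbers point both ways, with C7-C1 somewhat ahead at the point before the saddle and N6-H2 somewhat ahead at the point beyond it. On the shape of the profile as a whole, the forecast that the path would run in one stage holds: the path runs in one stage.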